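How high does the barrier lie, and what does the transition state look like, for this step: `C[C:9](=[O:8])[O:1][C@H:5]1[C@H](O)[C@@H](CO)O[C@@H](n2ccc(N)nc2=O)[CH2:7]1>>C[C:9]([OH:8])=[O:1].Nc1ccn([C@@H]2O[C@H](CO)[C@@H](O)[CH:5]=[CH:7]2)c(=O)n1`?

On first sight of these structures the forecaster pictured O8 of the acetate reaching back to take H7 from C7 in one cyclic arrangement. As drawn, the step is a loss of acetic acid from an acetate.

Let us go through the drawing slowly. The acetate is attached through O1 to C5; C9 is its carbonyl carbon and O8 its carbonyl oxygen. C7 is the ring carbon beside C5, and it carries H7. As drawn, O8-H7 forms, while O1-C5 and C7-H7 break. C9-O8 falls to a single bond, C9-O1 rises to a double bond, and C5-C7 turns into a double bond in the ring of the second product.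

Now the forecaster's reasoning. The forecaster reasoned that no base or acid would assist in the gas phase and that charge would find no stabilisation there. It expected O1-C5 to stretch well ahead of the hydrogen transfer. C5 should then carry some cationic character. The forecaster argued that C5 would gain from being secondary, but that the neighbouring hydroxyl group, the ring oxygen and the nucleobase-bearing carbon would withdraw electrons. These neighbours should raise the barrier slightly. The forecaster judged that the cyclic transition state would cost only a little entropy, so that the free energy barrier should lie close to the enthalpy barrier. H7 was expected to sit roughly in the middle of its transfer.

Let us turn to the calculation. The origin of the energies and coordinates is a neural network potential, OrbMol v2. The potential approximates ωB97M-V in def2-TZVPD. A small network trained on similar steps at the potential's target DFT level corrected each electronic energy. Gas-phase free energy (298 K, 1 atm, low modes after Grimme) is meant, counted from the path's first minimum.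

For this step the calculation arrives at a barrier of 40.0 kcal/mol. The blind guess of 46.0 kcal/mol for the barrier lies 6.0 kcal/mol over the calculated value. The overall balance of the step comes out as an energy of reaction of 2.7 kcal/mol from start to end of the path, the products lying together as one complex. A single starting conformer lies behind the barrier.

Next, the transition state itself. Wiberg bond orders stem from GFN2-xTB. Around the acetate carbon the optimised structure shows C9-O8 with a bond order of 1.45 at the transition state and C9-O1 with a bond order of 1.44. Between the two ring carbons stands C5-C7 with a bond order of 1.36. The three bonds drawn as forming or breaking carry O8-H7 with a bond order of 0.36, O1-C5 with a bond order of 0.34 and C7-H7 with a bond order of 0.44.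

Lengths give the same picture in ångström. The oxygen that receives the hydrogen shows an O8-H7 length of 1.30 Å in the transition structure, and the acetic acid shows an O8-H7 distance of 0.98 Å at the product end.

Take the carbon-oxygen bond at C5 now. Set O1-C5 at 1.45 Å at the reactant end beside O1-C5 at 1.97 Å in the transition structure. The guess of 2.15 Å for O1-C5 is 0.18 Å longer than the calculated value.

The carbon side of the hydrogen remains. Here the pair to compare is C7-H7 at 1.09 Å at the reactant end of the path and C7-H7 at 1.33 Å in the transition structure. The forecast of 1.30 Å for C7-H7 is 0.03 Å shorter than the calculated value. The thermal terms come from the potential without the correction.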